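Start with what the drawing settles: `C[Se:8]c1ccccn1.CC(C)[C:6](=[O:5])[O:2][OH:7]>>C[Se@@:8](c1ccccn1)=[O:7].CC(C)[C:6]([OH:5])=[O:2]`. Se8 carries a methyl group and a pyridine ring, joined through the ring carbon next to the ring nitrogen. O7 is the end oxygen of the peroxy unit: it bears H7 and is bonded to O2. O2 is bonded to the carbonyl carbon C6, which also holds O5 and an isopropyl group. The step drawn here, read from left to right, is an oxidation of a selenide to the selenoxide by a peracid. As drawn, Se8-O7 and H7-O5 form, while O7-H7 and O7-O2 break. O2-C6 rises to a double bond and C6-O5 drops to a single bond.

What has to be known before anyone quotes a barrier for this step? Which kind of energy, counted from where, at which level, in which medium? And how far does the number move when one of these choices changes?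

A convention comes first: unless something else is named, barriers are counted from the complex of the two partners and given in electronic energy, in the gas phase, at ωB97M-V/def2-TZVP//B3LYP-D3(BJ)/def2-SVP. On that footing the step has a 21.1 kcal/mol barrier above the complex of the two partners, in electronic energy at ωB97M-V/def2-TZVP//B3LYP-D3(BJ)/def2-SVP in the gas phase.

Is bare electronic energy enough? Zero-point energy is the vibrational energy that a molecule keeps even at absolute zero. Including it, the step has a 20.3 kcal/mol barrier above the complex of the two partners, in electronic energy with zero-point energy at ωB97M-V/def2-TZVP//B3LYP-D3(BJ)/def2-SVP in the gas phase. What does enthalpy say? The answer is a 19.8 kcal/mol barrier above the complex of the two partners, in enthalpy at ωB97M-V/def2-TZVP//B3LYP-D3(BJ)/def2-SVP in the gas phase. And free energy? The harmonic treatment gives a 21.7 kcal/mol barrier above the complex of the two partners, in free energy (harmonic, 1 atm) at ωB97M-V/def2-TZVP//B3LYP-D3(BJ)/def2-SVP in the gas phase. How much hangs on the low modes? Their treatment gives a 21.0 kcal/mol barrier above the complex of the two partners, in free energy (low modes after Grimme, 1 atm) at ωB97M-V/def2-TZVP//B3LYP-D3(BJ)/def2-SVP in the gas phase. Does the standard state matter? The harmonic treatment now gives a 21.7 kcal/mol barrier above the complex of the two partners, in free energy (harmonic, 1 M) at ωB97M-V/def2-TZVP//B3LYP-D3(BJ)/def2-SVP in the gas phase. The low-mode treatment gives a 21.0 kcal/mol barrier above the complex of the two partners, in free energy (low modes after Grimme, 1 M) at ωB97M-V/def2-TZVP//B3LYP-D3(BJ)/def2-SVP in the gas phase.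

Now keep the geometries and ask what the level of theory does. In the calculation, with the saddle point and the minima on both sides kept as optimised at B3LYP-D3(BJ)/def2-SVP, the barrier in electronic energy above the complex of the two partners in the gas phase comes to 12.6 kcal/mol at B3LYP-D3(BJ)/def2-SVP, 23.6 kcal/mol at M06-2X/def2-TZVP, 14.6 kcal/mol at PBE0-D3(BJ)/def2-TZVP, 21.5 kcal/mol at ωB97X-D/def2-SVP and 21.1 kcal/mol at ωB97M-V/def2-TZVP. From B3LYP-D3(BJ)/def2-SVP to M06-2X/def2-TZVP//B3LYP-D3(BJ)/def2-SVP the barrier, counted from the complex of the two partners, rises by 11.0 kcal/mol; both barriers are in electronic energy in the gas phase. Likewise, from B3LYP-D3(BJ)/def2-SVP to PBE0-D3(BJ)/def2-TZVP//B3LYP-D3(BJ)/def2-SVP the barrier, counted from the complex of the two partners, rises by 2.0 kcal/mol; both barriers are in electronic energy in the gas phase. And from B3LYP-D3(BJ)/def2-SVP to ωB97X-D/def2-SVP//B3LYP-D3(BJ)/def2-SVP the barrier, counted from the complex of the two partners, rises by 8.9 kcal/mol; both barriers are in electronic energy in the gas phase.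

What of a continuum around the molecules? The barrier, counted from the complex of the two partners, falls by 1.6 kcal/mol on the way from the gas phase into a conductor-like polarizable continuum model of acetonitrile, at B3LYP-D3(BJ)/def2-SVP, in electronic energy. With the second model, the barrier, counted from the complex of the two partners, moves by 0.7 kcal/mol on the way from the gas phase into the SMD (solvation model based on density) continuum model of acetonitrile, at B3LYP-D3(BJ)/def2-SVP, in electronic energy: the two values count as about the same. For the other medium, the barrier, counted from the complex of the two partners, moves by 0.9 kcal/mol on the way from the gas phase into a conductor-like polarizable continuum model of toluene, at B3LYP-D3(BJ)/def2-SVP, in electronic energy: the two values count as about the same. Its second model completes the set: the barrier, counted from the complex of the two partners, moves by 0.6 kcal/mol on the way from the gas phase into the SMD (solvation model based on density) continuum model of toluene, at B3LYP-D3(BJ)/def2-SVP, in electronic energy: the two values count as about the same.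

Where does the step lead? The path has a reaction energy that comes to -37.1 kcal/mol between the minima at the two ends of the path, in electronic energy at B3LYP-D3(BJ)/def2-SVP in the gas phase. It also has a reaction energy that comes to -39.4 kcal/mol between the minima at the two ends of the path, in electronic energy at ωB97M-V/def2-TZVP//B3LYP-D3(BJ)/def2-SVP in the gas phase.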